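Where between reactant and product does the transition state of this step lie? The step as drawn: `CCC/[CH:1]=[N+:4]1\CCC(=O)[N-:7]1.C[N:2]=[CH2:6]>>CCC[C@H:1]1[N:4]2CCC(=O)[N:7]2[CH2:6][N:2]1C`

The step drawn here, read from left to right, is a 1,3-dipolar cycloaddition of an azomethine imine to an imine.

Partner A is `CCC/[CH:1]=[N+:4]1\CCC(=O)[N-:7]1`, which bears C1, N4 and N7, and partner B is `[CH2:6]=[N:2]C`, which bears N2 and C6. Partner A holds a five-membered ring with a carbonyl group in it. C1 carries a propyl chain and a hydrogen and is double-bonded to N4, which bears the formal positive charge. N7, bonded to N4 and to the carbonyl carbon, bears the formal negative charge. In partner B, N2 carries a methyl group and C6 is a methylene end.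

What must change? Two bonds form: C1-N2 and N7-C6. C1-N4 drops to a single bond, and N2-C6 drops to a single bond. The product holds two five-membered rings that share a nitrogen-nitrogen bond.

Does an intermediate lie between the two ends? In the calculation, the path runs in one stage. How long are the new bonds at the saddle point? The optimised structure has C1-N2 at 1.97 Å and N7-C6 at 2.17 Å at the transition state. The yardstick for those distances is a C1-N2 distance of 1.47 Å at the product end of the path and an N7-C6 distance of 1.47 Å.

A distance alone gives no measure of progress, and bond orders are needed for that. Here bond orders are Wiberg bond orders in the IAO basis and charges are IAO charges, at B3LYP-D3(BJ)/def2-SVP. C1-N2 has covered 43% of the way to its product bond order at the transition state, and N7-C6 has covered 32% of the way to its product bond order. And the two drawn double bonds? The saddle point has a bond order of 1.33 for C1-N4 and a bond order of 1.56 for N2-C6. So where does the structure stand overall? On average the two forming bonds stand at 38% of their change in bond order, and this is an early transition state.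

Does either partner hand electrons to the other? The saddle point carries a net charge of -0.02 e on partner A at the transition state and a net charge of 0.02 e on partner B at the transition state. The frontier orbitals bear on the same question: the gap from the HOMO of partner A to the LUMO of partner B at B3LYP-D3(BJ)/def2-SVP, 5.5 eV, and the gap from the HOMO of partner B to the LUMO of partner A at B3LYP-D3(BJ)/def2-SVP, 5.5 eV, are about the same.

Next comes the energy, and its terms need stating. What follows is electronic energy with zero-point energy at PBE0-D3(BJ)/def2-SVP on geometries from B3LYP-D3(BJ)/def2-SVP in the gas phase, with each barrier counted from the complex of the two partners, wherever nothing else is named. What does it cost to bend each partner into shape? The calculation finds that the electronic distortion energy of partner B at B3LYP-D3(BJ)/def2-SVP in the gas phase, 5.0 kcal/mol, is smaller than that of partner A, 14.9 kcal/mol. Against that cost stands an electronic interaction energy of -18.6 kcal/mol between the two distorted partners at the transition state at B3LYP-D3(BJ)/def2-SVP in the gas phase.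

How high is the climb from the complex? It comes out as an 8.2 kcal/mol barrier above the complex of the two partners, in electronic energy with zero-point energy at PBE0-D3(BJ)/def2-SVP//B3LYP-D3(BJ)/def2-SVP in the gas phase. And where does the step end? The calculation gives a reaction energy of -27.2 kcal/mol between the minima at the two ends of the path, in electronic energy with zero-point energy at PBE0-D3(BJ)/def2-SVP//B3LYP-D3(BJ)/def2-SVP in the gas phase.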